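Student: How high is the barrier when the iminomethyl carbon hops along this aminoallene, and what does the saddle point look like?

Tutor: Let me begin with somebody who had only the drawings and no calculation. The forecaster thought at once of a shift of a carbon group across three atoms, passing through a cyclic arrangement with no intermediate. The forecaster reasoned that such a shift should be costly, because the migrating carbon would have to bridge two centres at once with only weak help from the forming bond. It reasoned further that the amino group should act as a donor and that the imine should act as an acceptor. To the forecaster this push and pull should polarise the saddle point and bring the barrier below that expected for a bare hydrocarbon. The forecaster also expected the step to release energy, because a cumulated system would become a conjugated one. The two partial bonds were expected to be long, with the breaking one shorter than the forming one. The forecaster judged that the driving force would pull the saddle point toward the reactant side, but it concluded that the transition state would be central.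

Now look at the structures yourself. The starting material is `[H]/N=[CH:9]/[CH:5](C)[C:2](N)=[C:4]=C`, and it becomes `[H]/N=[CH:9]/[C:4](=C)/[C:2](N)=[CH:5]\C`. C9 is the imine carbon. It sits on C5, the saturated carbon that also bears a methyl group. C5 is joined to C2, which carries the amino group, and C2 is joined to C4, the middle carbon of the allene. In this step C9-C5 breaks and C4-C9 forms. On the drawing C2-C5 rises to a double bond and C2-C4 drops to a single bond, while the terminal methylene group stays doubly bonded to C4. The reacting atoms C9, C5, C2 and C4 make a ring of four atoms at the transition state.

Start with the geometry, bond by bond. In the starting material the bond that must go is an ordinary single bond, with C9-C5 at 1.52 Å at the reactant end of the path. The optimised saddle point has C9-C5 at 1.80 Å at the transition state. On this distance, the forecast of 2.15 Å for C9-C5 was 0.35 Å too long. For the new bond the same structure shows C4-C9 at 1.79 Å. The forecast of 2.25 Å for C4-C9 was 0.46 Å too long. Once the migration is over, the product has C4-C9 at 1.48 Å at the product end of the path.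

The next question is how far the bonding has changed at that point. A word on terms: by bond order is meant the Wiberg bond order in the IAO basis, by charge the IAO charge, at B3LYP-D3(BJ)/def2-SVP. The migrating carbon is tied to both ends, with a C4-C9 bond order of 0.59 at the transition state and a C9-C5 bond order of 0.60. Along the three-atom backbone the calculation finds a C2-C5 bond order of 1.11 and a C2-C4 bond order of 1.12. Counted as progress, on average the two forming and breaking bonds stand at 47% of their change in bond order. As to where the saddle point lies, the blind forecast that the transition state would be central holds: the transition state is central. The motion across it has a single imaginary frequency of 823i cm-1, and along the path the bonds change in one stage.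

That leaves the energies, and their convention comes before them: barriers are counted from the minimum at the reactant end of the path; unless something else is named they are given in electronic energy, in the gas phase, at ωB97M-V/def2-TZVP//B3LYP-D3(BJ)/def2-SVP. From one minimum to the other the step has a reaction energy of -14.0 kcal/mol in electronic energy between the minima at the two ends of the path at ωB97M-V/def2-TZVP//B3LYP-D3(BJ)/def2-SVP in the gas phase. The climb to the four-membered ring comes out as a 65.5 kcal/mol barrier in electronic energy above the minimum at the reactant end of the path at ωB97M-V/def2-TZVP//B3LYP-D3(BJ)/def2-SVP in the gas phase. Here the blind forecast of 38.0 kcal/mol for the barrier in electronic energy above the minimum at the reactant end of the path at ωB97M-V/def2-TZVP//B3LYP-D3(BJ)/def2-SVP in the gas phase was 27.5 kcal/mol too low.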